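`C=[N:9][CH:1]1OC[CH2:3][O:6]1`

At the saddle point the bonds change in a ring of four atoms, C1, N9, C3 and O6, and the step as drawn is `C=[N:9][CH:1]1OC[CH2:3][O:6]1>>C=[N:9][CH2:3]CO[CH:1]=[O:6]`. The class of this step gathers steps that start from one molecule, drawn from two public data sets and recomputed at one level, in each of which, as here, a carbon-nitrogen bond forms, a carbon-nitrogen bond breaks, a carbon-oxygen bond breaks and a carbon-oxygen single bond becomes a double bond. For the class it counts which bonds change and which of them share an atom, nothing else in the molecule; no member has more than 10 non-hydrogen atoms.

The reactant is a dioxolane, a saturated ring of five atoms with two oxygens and three carbons. C1 is the ring carbon between the two oxygens: it carries one hydrogen, O6, the second ring oxygen, and N9 as its substituent outside the ring. N9 is the nitrogen of an imine, double-bonded to a methylene end and single-bonded to C1. C3 is a ring methylene carbon with two hydrogens, bonded to O6 and to the other ring methylene carbon. O6 links C3 and C1. At C3, the bond C3-N9 forms and C3-O6 breaks. At C1, the bond C1-N9 breaks and C1-O6 rises to a double bond. The ring is open in the product `C=[N:9][CH2:3]CO[CH:1]=[O:6]`, a formate ester: C1 now bears its hydrogen, a double-bonded O6 and the former ring oxygen, and C3 bears N9 in place of O6.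

B3LYP-D3(BJ)/def2-SVP, gas phase, for energies, geometries and harmonic frequencies alike; in this class one molecule passes through the saddle point, and both barriers count from the minimum at the reactant end of the path. Vibrations keep half a quantum each even at absolute zero: the zero-point energy; its change on the way to the saddle point goes into the barrier. For this step the calculation gives 70.5 kcal/mol in electronic energy and 67.9 kcal/mol with zero-point energy: its correction is -2.6 kcal/mol. -1.9 kcal/mol is the median correction over 123 of the class's steps, and -2.9 kcal/mol to -1.2 kcal/mol holds four in five of them; the step told here lies inside that range. A margin of 1.0 kcal/mol around the electronic barrier less 1.9 kcal/mol took in at least four in five of these steps: keep it for a further step. The rule's answer for this step is 68.6 kcal/mol, the calculated barrier 67.9 kcal/mol; they part by 0.7 kcal/mol: inside the margin.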